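The question is how high the barrier of this step is, and what that figure depends on. In `CCOC(=O)[C:5]#[N+:3][S-:8].C[C:7](C)=[CH:1]CC#N>>CCOC(=O)[C:5]1=[N:3][S:8][C@@H:1](CC#N)[C:7]1(C)C`, C5 carries the ester group and is joined to N3, S8 is joined only to N3, C7 carries two methyl groups, and C1 carries one hydrogen and the cyanomethyl group. Two bonds form, C5-C7 and S8-C1, while C7-C1 drops to a single bond and C5-N3 drops from a triple to a double bond. The product holds a five-membered ring. The step drawn here, read from left to right, is a 1,3-dipolar cycloaddition of a nitrile sulfide to an alkene.

The forecaster reasoned that the ester group on C5 would make the dipole electron-poor and that the two methyl groups on C7 would raise the alkene's orbitals. That electronic match should help the barrier. The forecaster expected the two methyl groups to add some cost at the transition state. The forecaster judged the dipole fragile and high in energy. Two new single bonds should replace one alkene pi bond, so the product should lie well below the reactants.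

For the numbers that answer this, the level is ωB97M-V/def2-TZVP//B3LYP-D3(BJ)/def2-SVP in the gas phase and the energies are given in electronic energy, unless something else is named; a barrier is counted from the separated molecules. The calculation gives a barrier in electronic energy above the separated molecules at ωB97M-V/def2-TZVP//B3LYP-D3(BJ)/def2-SVP in the gas phase that comes to 9.8 kcal/mol. The blind forecast of 12.0 kcal/mol for the barrier in electronic energy above the separated molecules at ωB97M-V/def2-TZVP//B3LYP-D3(BJ)/def2-SVP in the gas phase came out 2.2 kcal/mol too high.

The answer now depends on the kind of energy. Zero-point motion enters next and brings a barrier in electronic energy with zero-point energy above the separated molecules at ωB97M-V/def2-TZVP//B3LYP-D3(BJ)/def2-SVP in the gas phase that comes to 10.8 kcal/mol. The enthalpy of activation is the heat content of the saddle point minus that of the starting molecules, with the thermal energy of their motions counted in. That quantity appears as a barrier in enthalpy above the separated molecules at ωB97M-V/def2-TZVP//B3LYP-D3(BJ)/def2-SVP in the gas phase that comes to 10.3 kcal/mol. The step to free energy yields a barrier in free energy (harmonic, 1 atm) above the separated molecules at ωB97M-V/def2-TZVP//B3LYP-D3(BJ)/def2-SVP in the gas phase that comes to 24.3 kcal/mol. A different treatment of the low modes gives a barrier in free energy (low modes after Grimme, 1 atm) above the separated molecules at ωB97M-V/def2-TZVP//B3LYP-D3(BJ)/def2-SVP in the gas phase that comes to 25.0 kcal/mol. A change of standard state leads to a barrier in free energy (harmonic, 1 M) above the separated molecules at ωB97M-V/def2-TZVP//B3LYP-D3(BJ)/def2-SVP in the gas phase that comes to 22.4 kcal/mol. With both changes the figure is a barrier in free energy (low modes after Grimme, 1 M) above the separated molecules at ωB97M-V/def2-TZVP//B3LYP-D3(BJ)/def2-SVP in the gas phase that comes to 23.1 kcal/mol.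

The answer also depends on the starting point of the count. The two molecules can first form a complex, the minimum at the reactant end of the path. Counting from this minimum, the calculation has a barrier in electronic energy above the complex of the two partners at ωB97M-V/def2-TZVP//B3LYP-D3(BJ)/def2-SVP in the gas phase that comes to 16.5 kcal/mol. Its free-energy counterpart is a barrier in free energy (harmonic, 1 atm) above the complex of the two partners at ωB97M-V/def2-TZVP//B3LYP-D3(BJ)/def2-SVP in the gas phase that comes to 18.7 kcal/mol. How far apart do the two zeros lie? Counted from the complex of the two partners the barrier in electronic energy at B3LYP-D3(BJ)/def2-SVP in the gas phase is 9.4 kcal/mol higher than counted from the separated molecules. One caution: in a basis of this size each partner borrows the other's basis functions once the two are close, which lowers the complex and the transition state by a few kcal/mol against the separated molecules (basis-set superposition).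

Last comes where the step leads. The path ends with a reaction energy of -47.4 kcal/mol in electronic energy between the minima at the two ends of the path at ωB97M-V/def2-TZVP//B3LYP-D3(BJ)/def2-SVP in the gas phase. Beside it stands a reaction energy of -35.2 kcal/mol in electronic energy between the minima at the two ends of the path at B3LYP-D3(BJ)/def2-SVP in the gas phase. The calculation also records a reaction energy of -56.2 kcal/mol in electronic energy between the separate, relaxed molecules of the two sides at ωB97M-V/def2-TZVP//B3LYP-D3(BJ)/def2-SVP in the gas phase. The blind forecast of -50.0 kcal/mol for the reaction energy in electronic energy between the separate, relaxed molecules of the two sides at ωB97M-V/def2-TZVP//B3LYP-D3(BJ)/def2-SVP in the gas phase came out 6.2 kcal/mol too high.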